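The bonds to be made and broken are read off the drawn step `O=[N+]([O-])c1ccc([C:1]#[N+:6][CH-:9][C:2](C(F)(F)F)=[O:8])cc1>>O=[N+]([O-])c1ccc(-[c:1]2[o:8][c:2](C(F)(F)F)[cH:9][n:6]2)cc1`: C1-O8 forms, and nothing is drawn as breaking. As drawn, from left to right, this step is a ring closure of a C-acyl nitrile ylide to an oxazole. The product carries a five-membered ring.

Which groups sit on the reacting atoms? C1 carries the nitrophenyl ring and is triply bonded to N6, which bears the formal plus charge. C9, the neighbour of N6, bears the formal minus charge and one hydrogen. C2 carries the trifluoromethyl group and the carbonyl oxygen O8.

The drawing asks for more than the new bond. C2-O8 drops to a single bond, C9-C2 gains double-bond character, and C1-N6, drawn triple on the left, is a ring bond on the right. How close do C1 and O8 stand at the saddle point?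

The optimised transition state has a C1-O8 distance of 2.48 Å at the transition state. The product end of the path has a C1-O8 distance of 1.36 Å at the product end of the path.

How far has each bond changed at that point? Here, by bond order is meant the Wiberg bond order in the IAO basis, by charge the IAO charge. C1-O8 has made 10% of its change in bond order at the transition state, and the structure has C1-O8 with a bond order of 0.17. Around the ring the calculation has C2-O8 with a bond order of 1.61, C9-C2 with a bond order of 1.26 and C1-N6 with a bond order of 2.22.

Has electron density moved between the two atoms that are joining? On C1 the calculation has a charge of 0.19 e on C1 at the reactant end of the path, next to a charge of 0.23 e on C1 at the transition state. O8 shows a charge of -0.45 e on O8 at the reactant end of the path, next to a charge of -0.46 e on O8 at the transition state.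

Where between reactant and product does this structure lie? The saddle point is early.

How high is the climb to this point, and where does the step end? Unless something else is named, barriers are counted from the reactant at its lowest located minimum and given in electronic energy, in the gas phase, at B3LYP-D3(BJ)/def2-SVP. The climb comes out as a barrier of 1.3 kcal/mol at B3LYP-D3(BJ)/def2-SVP in the gas phase, in electronic energy, above the reactant at its lowest located minimum. The step ends with a reaction energy of -39.4 kcal/mol at B3LYP-D3(BJ)/def2-SVP in the gas phase, in electronic energy, between the reactant and the product, each at its lowest located minimum. For steps of this kind the more reliable ωB97M-V/def2-TZVP puts the reaction energy about 8 kcal/mol lower than B3LYP-D3(BJ)/def2-SVP does, which would make it about -47 kcal/mol for this step.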